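`CC(=O)[N-:8][N+:1](C)=[CH2:9].C[CH:5]=[CH2:7]>>CC(=O)[N:8]1[N:1](C)[CH2:9][C@@H:5](C)[CH2:7]1`

`CC(=O)[N-:8][N+:1](C)=[CH2:9].N#C[CH:5]=[CH2:7]>>CC(=O)[N:8]1[N:1](C)[CH2:9][C@@H:5](C#N)[CH2:7]1`

The pair shown is made of two reactions of a single class: each time, from left to right as drawn, a 1,3-dipolar cycloaddition of an azomethine imine to an alkene.

Both reactions have the same azomethine imine on the left-hand side, `[CH2:9]=[N+:1](C)[N-:8]C(C)=O`: N1 bears a methyl group, a double bond to the methylene carbon C9 and a single bond to N8, and N8 bears an acetyl group; N1 carries the formal positive charge, N8 the formal negative one. Beside it stands an alkene with the double bond C5-C7: `[CH2:7]=[CH:5]C` in the methyl member, `[CH2:7]=[CH:5]C#N` in the cyano member. The right-hand side of each reaction is one molecule with a five-membered ring, `CC(=O)[N:8]1[CH2:7][C@H:5](C)[CH2:9][N:1]1C` in the methyl member and `CC(=O)[N:8]1[CH2:7][C@H:5](C#N)[CH2:9][N:1]1C` in the cyano member. Two bonds form, C9-C5 and N8-C7, and these close the ring, which runs N8, N1, C9, C5, C7. C9-N1 drops to a single bond, C5-C7 drops to a single bond, and the formal charges on N1 and N8 are gone. The one group changed is the group on C5, a methyl group in the methyl member and a cyano group in the cyano member. On each side it sits directly on C5, an atom whose bonds change: on the left-hand side an alkene carbon, on the right-hand side the ring carbon between C9 and C7.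

Reactants and products keep the structures optimised at B3LYP-D3(BJ)/def2-SVP, where their harmonic frequencies are computed as well; the four reaction energies are computed at B3LYP-D3(BJ)/def2-SVP for the gas phase; one definition serves both members: right-hand side less left-hand side, taken between the separate, relaxed molecules of the two sides; two reaction energies within 1.0 kcal/mol of each other are too close to call; otherwise the more negative one is named as the lower; in the free energies the temperature is 298.15 K and each molecule is an ideal gas at 1 atm; a product that is one molecule has less free motion than the two reactants had, and only the free energy counts that loss of entropy.

In electronic energy the methyl member shows a reaction energy of -47.2 kcal/mol, the cyano member one of -45.8 kcal/mol: the methyl member is lower in reaction energy by 1.4 kcal/mol.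

In free energy, -28.8 kcal/mol is computed as the reaction energy of the methyl member, -27.7 kcal/mol as that of the cyano member; the difference comes to 1.1 kcal/mol, and the lower value belongs to the methyl member.

The difference, the cyano member's reaction energy less the methyl member's, is itself a reaction energy: that of a formal exchange, the cyano member's reaction run forwards and the methyl member's run backwards.

The shifts from electronic energy to free energy are +18.4 kcal/mol (the methyl member) and +18.1 kcal/mol (the cyano member); the difference between the two changes by 0.3 kcal/mol, from +1.4 kcal/mol to +1.1 kcal/mol.

Within the class (288 counted pairs from 303 reactions), 0.5 kcal/mol is the median size of a difference's change, 18.9 kcal/mol that of a reaction energy's shift; in eight pairs out of ten the change is 0.9 kcal/mol or less; a lower member can be named in electronic energy in 200 pairs: in free energy the same member is lower in 175, the other in none, and the call is too close in 25; this pair is one of the pairs counted for the class.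

Looking ahead to the next pair of this class, the difference in free energy can be put equal to the one in electronic energy, a rule that is off by 0.9 kcal/mol or less eight times out of ten; of the 200 ranked pairs the ranking survives in 175; a difference changes by 0.5 kcal/mol in the median, a reaction energy on its own shifts by 18.9 kcal/mol: at least twice as much; the accuracy of the harmonic treatment is not what these counts test.

The rule, applied to this pair, misses by 0.3 kcal/mol, within the 0.9 kcal/mol allowed; and the methyl member keeps the lower reaction energy from electronic energy to free energy.

How often such an estimate holds was counted on some computed cases of the class; for further cases it may hold less often.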